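Which bonds must be made and broken in `FC(F)C[C:6]#[CH:3].Cl[B:8](Cl)[Cl:4]>>FC(F)C/[C:6](=[CH:3]/[B:8](Cl)Cl)[Cl:4]`, and how high is the barrier of this step? C3-B8 and C6-Cl4 have to be made, and B8-Cl4 has to be broken. As drawn, from left to right, this step is a haloboration of an alkyne, boron and the halogen adding to one side over four centres. The alkyne is a terminal one: C3 is its end carbon and carries one hydrogen, while C6 carries a methylene group, which is joined to a carbon bearing two fluorines and one hydrogen. The boron partner is trichloroborane, in which B8 carries three chlorines, Cl4 among them. The product is an alkenyl borane: C3-C6, a triple bond in the alkyne, is a double bond there, C3 bears its hydrogen and a dichloroboryl group through the new C3-B8, and C6 bears the methylene group and Cl4 through the new C6-Cl4. As drawn, B8 and Cl4 lie on one side of that double bond, and the methylene group lies across it from B8. Geometries from B3LYP-D3(BJ)/def2-SVP; on them electronic energies in the gas phase, barriers from the separated molecules. The barrier of this step: 9.8 kcal/mol at B3LYP-D3(BJ)/def2-SVP; 14.7 kcal/mol at ωB97M-V/def2-TZVP; the move, +4.9 kcal/mol. Over 53 steps of the class, computed alike, that change has a median of +4.2 kcal/mol; its middle eight tenths run from +2.6 kcal/mol to +4.9 kcal/mol: this step lies at the upper edge of that span. The barrier at ωB97M-V/def2-TZVP of a next step computed alike is estimated by its barrier at B3LYP-D3(BJ)/def2-SVP with the class's median added, give or take 1.6 kcal/mol: the sum lay that near in eight of ten or more of the steps counted. This step's own barriers, 9.8 kcal/mol at B3LYP-D3(BJ)/def2-SVP and 14.7 kcal/mol at ωB97M-V/def2-TZVP, differ by 4.9 kcal/mol; adding the median gives 14.0 kcal/mol and leaves 0.7 kcal/mol: within the allowance. This step is one of the 53 steps counted.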